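Let us start with what the forecaster has on the board and what it lacks. It sees the two drawn molecules, the list of bonds that change, the method and the medium. It sees no energy, no length, no bond order. Here is the reaction as drawn: `Cl/[CH:1]=[CH:4]/[CH:7]=[CH2:9].O=C/[CH:5]=[CH:8]/C(F)(F)F>>O=C[C@@H:5]1[C@H:1](Cl)[CH:4]=[CH:7][CH2:9][C@H:8]1C(F)(F)F`. To fix names, partner A is `[CH2:9]=[CH:7]/[CH:4]=[CH:1]/Cl`, which bears C1, C4, C7 and C9, and partner B is `O=C/[CH:5]=[CH:8]/C(F)(F)F`, which bears C5 and C8. Reading the drawing, C9-C8 forms and C1-C5 forms, so a six-membered carbocycle closes. Within it C7-C4 rises to a double bond, while C9-C7, C4-C1 and C8-C5 each drop to a single bond. The chlorine stands on C1, the aldehyde group on C5 and the trifluoromethyl group on C8. The arrangement asked about is endo, with the aldehyde group s-cis to the C8-C5 double bond and with the reacting atoms in a ring of six atoms.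

Now the reasoning from the structures alone. The forecaster reasoned that the aldehyde and the trifluoromethyl group would make partner B a strong acceptor. It thought that the chlorine would pull electrons by induction and give back only weakly, so that partner A should not be strongly nucleophilic. From these two judgements it expected a barrier of middling height. On the two new bonds, the forecaster argued that C9 should be the more nucleophilic end of partner A and that C8 should be the most electrophilic site of partner B. It expected this pair to bond first and to be the shorter contact at the saddle point. It expected the bond from the chlorine-bearing carbon to the carbon next to the aldehyde to trail and to be the longer one. The forecaster judged that both contacts would still be long against their product values, so the transition state should be early.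

We turn to the optimised saddle point, and we take the geometry before any energy. For the contact between the methylene end of partner A and the carbon bearing the trifluoromethyl group, the calculation finds C9-C8 measuring 2.10 Å at the transition state. On this distance, the forecast of 2.15 Å for C9-C8 is 0.05 Å longer than the calculated value and counts as a hit. The other contact, at the chlorine-bearing carbon, appears with C1-C5 measuring 2.51 Å. The forecast of 2.50 Å for C1-C5 is 0.01 Å shorter than the calculated value and counts as a hit. For scale, the finished ring has C9-C8 measuring 1.54 Å at the product end of the path and C1-C5 measuring 1.54 Å.

Lengths are one yardstick, and bond orders are another, so we need a convention: charges are IAO charges and bond orders are Wiberg bond orders in the IAO basis, at B3LYP-D3(BJ)/def2-SVP. In these terms C9-C8 has covered 44% of the way to its product bond order at the transition state, and C1-C5 has covered 20% of the way to its product bond order. The vibration that carries the system over the top is a single imaginary frequency of 375i cm-1, and within it C9-C8 makes up 77% of the stretching of the two forming bonds in the imaginary mode. We also ask how the electrons move between the two molecules, and the answer is that partner A has given up 0.16 e of charge at the transition state. The frontier orbitals go with that direction of flow, because the gap from the HOMO of partner A to the LUMO of partner B at B3LYP-D3(BJ)/def2-SVP, 3.7 eV, is smaller than the gap from the HOMO of partner B to the LUMO of partner A at B3LYP-D3(BJ)/def2-SVP, 6.5 eV. As for the path as a whole, the path runs in one stage.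

How far along does the saddle point sit? Over both new bonds, the two forming bonds have made 32% of their change in bond order on average at the transition state. Concerning its place on the path, the blind forecast that the transition state would be early holds: this is an early transition state.

That leaves the energies, and again we state the convention once: unless something else is named, an energy here is an electronic energy at PBE0-D3(BJ)/def2-SVP on geometries from B3LYP-D3(BJ)/def2-SVP in the gas phase, and a barrier is counted from the separated molecules. The ring closure comes with a -57.9 kcal/mol reaction energy in electronic energy between the separate, relaxed molecules of the two sides at PBE0-D3(BJ)/def2-SVP//B3LYP-D3(BJ)/def2-SVP in the gas phase. For the climb to the saddle point we obtain a barrier of 3.7 kcal/mol in electronic energy above the separated molecules at PBE0-D3(BJ)/def2-SVP//B3LYP-D3(BJ)/def2-SVP in the gas phase. Set against that number, the blind forecast of 17.0 kcal/mol for the barrier in electronic energy above the separated molecules at PBE0-D3(BJ)/def2-SVP//B3LYP-D3(BJ)/def2-SVP in the gas phase lies 13.3 kcal/mol over the calculated value. With the geometries unchanged, a better level, ωB97M-V/def2-TZVP, gives this step a barrier of 13.3 kcal/mol and a reaction energy of -48.2 kcal/mol.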